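The bonds to be made and broken are named here by the atom labels of `O=[c:1]1[o:4][n:3][c:5](-[c:9]2ccc(-c3ccccc3)o2)[o:2]1>>O=[C:1]=[O:4].c1ccc(-c2cc[c:9]([N:3]=[C:5]=[O:2])o2)cc1`. The step drawn here, read from left to right, is a loss of carbon dioxide from a dioxazolone to an isocyanate (the Lossen type). One bond forms, C9-N3, and three break: C9-C5, N3-O4 and C1-O2. The reactant `O=[c:1]1[o:4][n:3][c:5](-[c:9]2ccc(-c3ccccc3)o2)[o:2]1` contains a five-membered ring of C1, O4, N3, C5 and O2. C1 is bonded to both ring oxygens, O2 and O4, and carries an exocyclic carbonyl oxygen; that carbon-oxygen double bond remains as drawn. N3 is bonded to O4 and joined to C5 by the double bond of the ring, which also remains double as drawn. C5 is bonded to O2 and carries the one substituent of this ring, a furan ring attached through C9. C9 stands next to the furan oxygen, and the other carbon next to that oxygen carries a phenyl group. Two furan carbons bearing hydrogen lie between these two substituted carbons. Of the furan ring, C9 alone has a bond that changes, and the phenyl group has none. No reacting atom bears a hydrogen, and every species is drawn with no formal charge. C9 exchanges C5 for N3 as its partner outside the furan ring. At C5, C9-C5 breaks and C1-O2 breaks, which leaves O2 bonded to C5 alone, and C5-O2 rises to a double bond. At C1, N3-O4 breaks, which leaves O4 bonded to C1 alone, and O4-C1 rises to a double bond. What is new on the right is a pair of separate molecules: carbon dioxide `O=[C:1]=[O:4]`, built around C1, and the isocyanate `[O:2]=[C:5]=[N:3][c:9]1ccc(-c2ccccc2)o1`, whose nitrogen N3 is now bonded to the furan carbon C9, with the five-membered ring of the reactant gone.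

In this class one molecule passes through the saddle point; level, geometries and harmonic frequencies: B3LYP-D3(BJ)/def2-SVP; an ideal gas, 298.15 K, 1 atm; barriers count from the reactant at its lowest located minimum. The Gibbs free energy of activation is the electronic barrier plus the changes in zero-point energy and thermal enthalpy, plus the entropy term, which is minus the temperature times the change in entropy. 39.5 kcal/mol in electronic energy, 35.7 kcal/mol in free energy: a correction of -3.8 kcal/mol. The entropy term alone comes to -1.5 kcal/mol: a single molecule keeps its translation and nearly all its rotation on the way to the saddle point. 233 reactions of the class are counted: their median correction is -4.2 kcal/mol, and four of five run from -4.8 kcal/mol to -3.7 kcal/mol; here it lies inside that range. Taking 4.2 kcal/mol off the electronic barrier of each of these reactions gave the one in free energy to within 0.6 kcal/mol in at least four cases in five: the margin to keep. For this reaction the median correction gives 35.3 kcal/mol, the computed barrier 35.7 kcal/mol: a gap of 0.4 kcal/mol, inside the margin.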